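The bonds to make and break come straight off the drawing, `COc1cccc(-c2cc[n:1][c:2]([N:8]=[N+:3]=[N-:6])c2)c1>>COc1cccc(-c2cc[n:1]3[c:2](c2)[n:8][n:3][n:6]3)c1`: N1-N6 is the one new bond, and none breaks outright. As drawn, from left to right, this step is an azide-tetrazole ring closure.

Note to self, left side first. The reactant `COc1cccc(-c2cc[n:1][c:2]([N:8]=[N+:3]=[N-:6])c2)c1` is a pyridine ring carrying two substituents. N1 is the ring nitrogen, and it bears nothing beyond its two ring neighbours. C2 is one of those neighbours, and it carries the azide group through N8. The chain runs from C2 to N8, on to N3, and ends at N6, with a formal plus charge on N3 and a formal minus charge on N6. N1 and N6 are linked through C2, N8 and N3, so joining them closes a ring.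

Now what stands next to the reacting atoms. The remaining ring neighbour of C2 is a carbon with one hydrogen, and the remaining ring neighbour of N1 is also a carbon with one hydrogen. One atom further on from C2 comes the ring carbon with the second substituent, an aryl group: a benzene ring with a methoxy group meta to the link. N8, N3 and N6 carry nothing apart from their places in the chain.

Right side. The product `COc1cccc(-c2cc[n:1]3[n:6][n:3][n:8][c:2]3c2)c1` has the same atoms: one molecule goes in, one comes out, and nothing leaves. It holds a five-membered ring of four nitrogens and one carbon, fused to a six-membered ring. The two rings share the atoms N1 and C2. N1 now has three neighbours, with N6 as the new one. The formal charges of the azide group are gone from the drawing. The aryl group and its methoxy group keep their connections, and so does the rest of the six-membered ring.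

Two further bonds stay in place on both sides of the arrow, and the change there shows up in the computed bond orders: C2-N8 order up, N3-N6 order down. Everything that changes lies on the atoms N1, C2, N8, N3 and N6.

Energies are electronic, at B3LYP-D3(BJ)/def2-SVP in the gas phase, counted from the minimum at the reactant end of the path; how far a bond has come means the share made of its change in Wiberg bond order between the path's two ends. This step's barrier is 20.5 kcal/mol and its reaction energy +1.1 kcal/mol. The saddle point in numbers: N1-N6 1.98 Å (bond order 0.45). At the saddle point the forming bond has come 37% of its way; its class, 382 steps computed alike, has a median of 36%, with eight of ten from 23% to 39%: this step lies inside that span. Of these steps the half with a reaction energy of +0.9 kcal/mol or under has its saddle points at a median of 25%, the other half at 38%: in this class the bonds have come less far at the saddle points of the steps with the lower reaction energies; this step is of the half with the higher reaction energies. Three classes computed alike, in the order of their median reaction energies, each with that median and with the median of how far the bonds have come at its saddle points: a retro-Diels-Alder loss of dinitrogen from the bicyclic adduct of an azine and an alkene, 196 steps: -35.2 kcal/mol, 39%; a cycloreversion of a primary ozonide to a carbonyl oxide and a carbonyl compound, 32 steps: -10.1 kcal/mol, 54%; this step's class, 382 steps: +0.9 kcal/mol, 36%. In this step's class the bonds have come within 13 points of the class's median in eight of ten or more of the steps: so much to allow for on a next step of the class; less far the lower that next step's reaction energy. On the same geometries the more reliable ωB97M-V/def2-TZVP gives this step a reaction energy of -4.5 kcal/mol. In electronic energy the step is therefore downhill, not uphill. At ωB97M-V/def2-TZVP the median reaction energy for this step's class would be about -5 kcal/mol in place of +0.9 kcal/mol, so over half of the steps counted for it are downhill, not uphill.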